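We begin with what the forecaster could see: the structures, the bonds that change, the level and the medium. It could see no energy, no length and no bond order from the calculation. We write the step on the board as drawn: `C/C(CC#N)=[C:1]1\[CH2:6][C:5](=O)[O:3]1>>CC(CC#N)=[C:1]=[CH2:6].O=[C:5]=[O:3]`.

The step drawn here, read from left to right, is a loss of carbon dioxide from a 4-alkylidene beta-lactone to an allene.

Let us read the left side slowly. The ring has four atoms: C1, O3, C5 and C6. C1 carries an exocyclic double bond to a carbon that bears a methyl group and a cyanomethyl group. C5 is the carbonyl carbon, and C6 is the methylene between C5 and C1. On the right side C1 and C6 stand in the allene, while C5 and O3 have left in carbon dioxide. So two ring bonds have to break: C6-C5 and O3-C1.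

Now we follow the forecaster's argument. The forecaster reasoned that two sigma bonds have to loosen before the new pi systems are built, and that this should fix the height of the barrier. The forecaster thought the two bonds should break to different degrees at the transition state. It reasoned that stretching O3-C1 would let the forming allene develop its second pi bond and would let the ester group take up negative charge at O3. That bond should then be the more advanced of the two. C6-C5 should lag, since its cleavage would be what finally lets C5 become linear. The forecaster pictured the transition state as central overall, neither early nor late.

We turn to the calculation, and to energies: what follows is free energy (harmonic, 1 atm) at ωB97M-V/def2-TZVP on geometries from B3LYP-D3(BJ)/def2-SVP in the gas phase wherever nothing else is named, with each barrier counted from the reactant at its lowest located minimum. Between the two sides of the arrow stands a -12.3 kcal/mol reaction energy in free energy (harmonic, 1 atm) between the separate, relaxed molecules of the two sides at ωB97M-V/def2-TZVP//B3LYP-D3(BJ)/def2-SVP in the gas phase. The climb to the saddle point comes out as a 47.3 kcal/mol barrier in free energy (harmonic, 1 atm) above the reactant at its lowest located minimum at ωB97M-V/def2-TZVP//B3LYP-D3(BJ)/def2-SVP in the gas phase. The blind forecast of 39.0 kcal/mol for the barrier in free energy (harmonic, 1 atm) above the reactant at its lowest located minimum at ωB97M-V/def2-TZVP//B3LYP-D3(BJ)/def2-SVP in the gas phase lies 8.3 kcal/mol under the calculated value.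

Next we take the two ring bonds, one at a time, along the path. In the optimised structures we meet C6-C5 at 1.53 Å at the reactant end of the path, and then C6-C5 at 1.79 Å at the transition state. The forecast of 1.85 Å for C6-C5 is 0.06 Å longer than the calculated value and counts as a hit. The partner bond passes through O3-C1 at 1.41 Å at the reactant end of the path, and then O3-C1 at 2.15 Å at the transition state. The forecast of 2.10 Å for O3-C1 is 0.05 Å shorter than the calculated value and counts as a hit.

Lengths alone leave us short of a full description, so we bring in the electrons, and the bond orders are of Wiberg's kind, in the IAO basis and the charges are IAO charges, at B3LYP-D3(BJ)/def2-SVP. The methylene end opens with a charge of -0.34 e on C6 at the reactant end of the path and then shows a charge of -0.40 e on C6 at the transition state. At the carbonyl end we pass from a charge of 0.53 e on C5 at the reactant end of the path to a charge of 0.60 e on C5 at the transition state. For the whole path, along the path the bonds change in one stage.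

Let us stop at the saddle point and look at each bond there. The two breaking bonds show a C6-C5 bond order of 0.55 at the transition state and an O3-C1 bond order of 0.20. The ring bonds that stay show a C6-C1 bond order of 1.31 and a C5-O3 bond order of 1.47. Counted as progress, C6-C5 has covered 42% of the way to its product bond order, and O3-C1 has covered 80% of the way to its product bond order. On average the two breaking bonds stand at 61% of their change in bond order. The blind forecast that the transition state would be central does not hold: the transition state is late.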